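`CC(=O)c1cccc(-[n:5]2[n:2][c:8](C)[o:1][c:6]2=O)c1`

The forecaster could see the drawing of the molecule, the bonds that change, the level and the medium, and it could see no number from the calculation. The ring in the starting material has five atoms: N5, N2, C8, O1 and C6. N5 carries an aryl ring with an acetyl group in the meta position. C8 carries a methyl group, and C6 carries the exocyclic oxygen as a carbonyl. The step as drawn is `CC(=O)c1cccc(-[n:5]2[n:2][c:8](C)[o:1][c:6]2=O)c1>>CC(=O)c1cccc([N-:5][N+:2]#[C:8]C)c1.O=[C:6]=[O:1]`.

The step drawn here, read from left to right, is a loss of carbon dioxide from a 1,3,4-oxadiazol-2(3H)-one to a nitrile imine.

Reading the drawing from left to right, two ring bonds break, C8-O1 and N5-C6. C6 leaves with O1 and the exocyclic oxygen as carbon dioxide. N5, N2 and C8 stay behind as an open chain, with a triple bond between N2 and C8, a formal positive charge on N2 and a formal negative charge on N5.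

The forecaster reasoned that the step must pay for the loss of two sigma bonds and for turning an amide-like ring into a high-energy dipole. It reasoned that the stable small molecule and the entropy gained on fragmentation should work the other way. The aryl ring should spread the developing negative charge on N5 and take something off the barrier. The forecaster thought the meta acetyl group would act only inductively. The methyl group on C8 was thought to help C8 take on triple-bond character. From that balance the forecaster inferred a figure for the free energy of activation.

For the geometry, the forecaster expected the two bonds to stretch unevenly. C8-O1 should be further advanced than N5-C6 at the transition state. The forecaster reasoned that C8-O1 must go from a single ether-type bond to nothing while C8 acquires triple-bond character. N5-C6 was thought to be held more tightly by its amide-like link. The forecaster concluded with a length for each of these bonds at the transition state. The forecaster expected the electronic energy to climb toward an unstable dipole. The transition state should sit somewhat past the midpoint in bond stretching, and it should stop short of looking like the product. The forecaster concluded that the transition state would be central.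

Now to the calculation on this step. What follows is free energy (low modes after Grimme, 1 M) at ωB97X-D/def2-SVP on geometries from B3LYP-D3(BJ)/def2-SVP in the gas phase wherever nothing else is named, with each barrier counted from the minimum at the reactant end of the path. The two ends of the path are set apart by a reaction energy in free energy (low modes after Grimme, 1 M) between the minima at the two ends of the path at ωB97X-D/def2-SVP//B3LYP-D3(BJ)/def2-SVP in the gas phase that comes to 37.5 kcal/mol. Between those ends, the path has a single stage. What a chemist wants next is the height of the climb, and the calculation gives a barrier in free energy (low modes after Grimme, 1 M) above the minimum at the reactant end of the path at ωB97X-D/def2-SVP//B3LYP-D3(BJ)/def2-SVP in the gas phase that comes to 54.9 kcal/mol. The blind forecast of 37.0 kcal/mol for the barrier in free energy (low modes after Grimme, 1 M) above the minimum at the reactant end of the path at ωB97X-D/def2-SVP//B3LYP-D3(BJ)/def2-SVP in the gas phase was 17.9 kcal/mol too low.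

Turning to the carbon-oxygen bond in the ring, the starting structure has a C8-O1 distance of 1.36 Å at the reactant end of the path, and next comes a C8-O1 distance of 2.30 Å at the transition state. The forecast of 2.05 Å for C8-O1 was 0.25 Å too short. The carbon-nitrogen bond in the ring runs from an N5-C6 distance of 1.38 Å at the reactant end of the path to an N5-C6 distance of 1.75 Å at the transition state. The forecast of 1.90 Å for N5-C6 was 0.15 Å too long, which counts as a hit.

Lengths give the shape of the structure, and the bonding comes next. Bond orders are Wiberg bond orders in the IAO basis and charges are IAO charges, at B3LYP-D3(BJ)/def2-SVP. For the two breaking bonds, the bond order of C8-O1 at the transition state, 0.15, is smaller than that of N5-C6, 0.54. Alongside them stand a bond order of 2.25 for C8-N2 at the transition state, a bond order of 1.60 for C6-O1 and a bond order of 1.23 for N2-N5. The atoms that leave as carbon dioxide carry charges worth a look. C6 goes from 0.54 e on C6 at the reactant end of the path to 0.59 e on C6 at the transition state. O1 goes from -0.30 e on O1 at the reactant end of the path to -0.49 e on O1 at the transition state.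

How far has each breaking bond come? C8-O1 has made 86% of its change in bond order, and N5-C6 has made 53% of its change in bond order. The two breaking bonds have made 70% of their change in bond order on average, with a synchronicity of 0.76 at the transition state. The blind forecast that the transition state would be central does not hold: the transition state is late.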